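`C1O[C@@H]2[C@H]1[O:9][CH2:7]2`

Notes to self on the hydrogen loss from the bicyclic diether. The ring in which the bonds change has three atoms at the saddle point: C7, H7a and H7b. Everything else in the molecule, apart from O9, is a spectator as far as the drawn bonds go.

The reactant is `C1O[C@@H]2[C@H]1[O:9][CH2:7]2`. C7 is a methylene carbon in a four-membered ring, bonded to O9 on one side and to a ring-fusion carbon on the other, and it carries both H7a and H7b. Written out, the step is `C1O[C@@H]2[C@H]1[O:9][CH2:7]2>>C1O[C@@H]2[C@H]1[O+:9]=[C-:7]2.[H][H]`. Both hydrogens leave from one and the same carbon. C7-H7a breaks, C7-H7b breaks, and H7a-H7b forms, which gives `[H][H]`. In the drawing C7-O9 rises to a double bond, and the drawn product `[C-:7]1=[O+:9][C@H]2CO[C@@H]12` has a formal positive charge on O9 and a formal negative charge on C7. C7 is left with two neighbours only.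

The saddle point and the minima on both sides of it were optimised at B3LYP-D3(BJ)/def2-SVP in the gas phase. The other levels are single points on those structures.

Questions to keep in view when I come back to this. How high is the climb for pulling two hydrogens off one carbon? How much does that number move when the dispersion term is taken out? How much does it move when both functional and basis set are changed? Does the reaction energy move along with it?

Convention before any number: what follows is electronic energy at B3LYP-D3(BJ)/def2-SVP in the gas phase wherever nothing else is named, with each barrier counted from the minimum at the reactant end of the path.

Barriers to begin with. The calculation gives this: with the saddle point and the minima on both sides kept as optimised at B3LYP-D3(BJ)/def2-SVP, the barrier in electronic energy above the minimum at the reactant end of the path in the gas phase comes to 91.7 kcal/mol at B3LYP/def2-SVP, 97.0 kcal/mol at M06-2X/def2-TZVP and 91.2 kcal/mol at B3LYP-D3(BJ)/def2-SVP.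

Now the reaction energies, going through the levels by functional. For the geometry's own level the calculation gives a reaction energy of 82.5 kcal/mol in electronic energy between the minima at the two ends of the path at B3LYP-D3(BJ)/def2-SVP in the gas phase. Leaving the dispersion term out, it gives a reaction energy of 82.0 kcal/mol in electronic energy between the minima at the two ends of the path at B3LYP/def2-SVP//B3LYP-D3(BJ)/def2-SVP in the gas phase. With the other functional and basis set it gives a reaction energy of 80.8 kcal/mol in electronic energy between the minima at the two ends of the path at M06-2X/def2-TZVP//B3LYP-D3(BJ)/def2-SVP in the gas phase.

Then the shifts of the barrier against the geometry's own level. On the dispersion term, at B3LYP-D3(BJ)/def2-SVP, in electronic energy, the D3(BJ) dispersion term moves the barrier, counted from the minimum at the reactant end of the path, by 0.5 kcal/mol, which counts as about the same. As for the change of functional and basis set, going from B3LYP-D3(BJ)/def2-SVP to M06-2X/def2-TZVP//B3LYP-D3(BJ)/def2-SVP, in electronic energy in the gas phase, raises the barrier, counted from the minimum at the reactant end of the path, by 5.8 kcal/mol.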